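`N/[C:1](O)=[CH:6]\C[CH:3]=[O:8]`

Four atoms, C1, C6, C3 and O8, make up the ring of reacting atoms at the saddle point of this step. The open-chain reactant `N/[C:1](O)=[CH:6]\C[CH:3]=[O:8]` carries an amino group and a hydroxyl group on C1, which is drawn with a double bond to C6. A single methylene carbon links C6 to the aldehyde carbon C3, and C3 is drawn with a double bond to O8. In the product `N[C:1]1(O)[O:8][CH:3]2C[CH:6]21` two bonds are new. C3-C6 forms, and with the methylene carbon it closes a three-membered carbon ring. C1-O8 forms, and it closes a four-membered ring that holds the oxygen atom. C1-C6 drops to a single bond, and C3-O8 drops to a single bond as well. The whole change is written `N/[C:1](O)=[CH:6]\C[CH:3]=[O:8]>>N[C:1]1(O)[O:8][CH:3]2C[CH:6]21`. C1 keeps its amino and hydroxyl groups throughout and ends with four single bonds, two of them to oxygen atoms.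

The saddle point and the minima on both sides of it were optimised at B3LYP-D3(BJ)/def2-SVP in the gas phase; each further level is a single point on those geometries. How high is the barrier of this ring closure, and how much does the number move when the level changes? What does the bicyclic product cost in energy? One convention comes in front of the energies: unless something else is named, an energy here is an electronic energy at B3LYP-D3(BJ)/def2-SVP in the gas phase, and a barrier is counted from the minimum at the reactant end of the path.

For the climb to the saddle point the calculation gives the following result: on the geometries optimised at B3LYP-D3(BJ)/def2-SVP, the saddle point's and those of the minima on both sides, the barrier in electronic energy above the minimum at the reactant end of the path in the gas phase comes to 52.9 kcal/mol at M06-2X/def2-TZVP, 52.1 kcal/mol at ωB97M-V/def2-TZVP and 55.1 kcal/mol at B3LYP-D3(BJ)/def2-SVP.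

The reaction energies are taken in the order of geometry level, then the two single-point levels. The calculation gives a reaction energy of 30.1 kcal/mol in electronic energy between the minima at the two ends of the path at B3LYP-D3(BJ)/def2-SVP in the gas phase. The second value is a reaction energy of 23.0 kcal/mol in electronic energy between the minima at the two ends of the path at M06-2X/def2-TZVP//B3LYP-D3(BJ)/def2-SVP in the gas phase. The third value is a reaction energy of 23.7 kcal/mol in electronic energy between the minima at the two ends of the path at ωB97M-V/def2-TZVP//B3LYP-D3(BJ)/def2-SVP in the gas phase.

There remain the shifts of the barrier against the level of the geometry. According to the calculation, going from B3LYP-D3(BJ)/def2-SVP to M06-2X/def2-TZVP//B3LYP-D3(BJ)/def2-SVP, in electronic energy in the gas phase, lowers the barrier, counted from the minimum at the reactant end of the path, by 2.2 kcal/mol. Likewise, going from B3LYP-D3(BJ)/def2-SVP to ωB97M-V/def2-TZVP//B3LYP-D3(BJ)/def2-SVP, in electronic energy in the gas phase, lowers the barrier, counted from the minimum at the reactant end of the path, by 3.0 kcal/mol.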